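The bonds to be made and broken are named by the atom labels of the reaction `C/[C:3](C1OCCO1)=[S+:8]\[O-:9].C[C:6]#[CH:7]>>C[C@:3]1(C2OCCO2)[S:8][O:9][CH:7]=[C:6]1C`. The step drawn here, read from left to right, is a 1,3-dipolar cycloaddition of a sulfine (a thiocarbonyl oxide) to an alkyne. Two bonds form: C3-C6 joins the sulfine carbon to the internal alkyne carbon, and O9-C7 joins the sulfine oxygen to the terminal alkyne carbon. As drawn, no bond breaks. C3-S8 drops to a single bond, and C6-C7, a triple bond in the alkyne, is a double bond on the product side. S8 and O9 are joined by a single bond on each side of the arrow.

In the sulfine `C/[C:3](=[S+:8]\[O-:9])C1OCCO1`, C3 bears a methyl group and a dioxolane ring, attached through the ring's acetal carbon, and is doubly bonded to S8. The dioxolane is a saturated five-membered ring of three carbon and two oxygen atoms. S8 carries a formal positive charge, and O9, attached to S8 alone, carries a formal negative charge. The partner is propyne, `[CH:7]#[C:6]C`, a terminal alkyne in which C6 bears a methyl group and C7 a hydrogen atom. The dioxolane ring and the two methyl groups hold no bond that changes.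

The product `C[C:6]1=[CH:7][O:9][S:8][C@:3]1(C)C1OCCO1` contains a new five-membered ring of C3, C6, C7, O9 and S8, and it has no formal charges. C3 is now a stereocentre bearing S8, C6, the methyl group and the dioxolane ring, and C7 bears O9 and its hydrogen atom.

Electronic energies in the gas phase, barriers from the separated molecules; both levels on geometries from B3LYP-D3(BJ)/def2-SVP. At M06-2X/def2-TZVP this step's barrier is 27.7 kcal/mol, at ωB97M-V/def2-TZVP 27.3 kcal/mol: a move by -0.4 kcal/mol. The class's own record, 511 steps computed alike: a median move of -0.5 kcal/mol, eight of ten from -1.1 kcal/mol to +0.2 kcal/mol: this step lies inside that span. Between M06-2X/def2-TZVP and ωB97M-V/def2-TZVP the class's median move is small, -0.5 kcal/mol: on a next step of this class computed alike it is the allowance that counts: 0.7 kcal/mol around the barrier at M06-2X/def2-TZVP with the median added, as in eight of ten or more of these steps. For this step the sum is 27.2 kcal/mol and the barrier at ωB97M-V/def2-TZVP 27.3 kcal/mol: 0.1 kcal/mol apart, within the allowance.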